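A: On seeing `C[C:5]1=[C:4](C)[C:3](C)(N)[N:9]1C` and `C/N=C(C)/C(C)=C(\C)N`, the forecaster thought of an electrocyclic opening of a four-membered ring. To the forecaster the two electrons of the ring double bond and the two of the breaking single bond would redistribute over the open chain.

B: Let me read the drawing for myself. The ring holds N9, C5, C4 and C3. C3-N9 breaks. C5-N9 rises to a double bond, C5-C4 drops to a single bond, and C4-C3 rises to a double bond. C3 bears a methyl group and an amino group, and N9 bears a methyl group. What did the forecaster make of the amino group?

A: The forecaster reasoned that the electrons of the breaking bond would drift toward nitrogen. It reasoned that C3 would then take on cationic character, and that the amino lone pair should stabilise it. The forecaster expected release of the small ring and a conjugated open chain to make the product much more stable than the reactant. The forecaster concluded that these effects should bring the barrier below that of an unsubstituted all-carbon analogue.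

B: And the look of the saddle point?

A: The forecaster argued that a stable product and a stabilised breaking bond should bring the transition state early. It expected the breaking bond to be stretched only moderately beyond a normal single bond.

B: Then the geometry. How long is the breaking bond at the saddle point?

A: The calculation gives a C3-N9 distance of 2.09 Å at the transition state.

B: A length alone says nothing about the electrons. What do the bond orders mean here?

A: A word on definitions: charges are IAO charges and bond orders are Wiberg bond orders in the IAO basis, at B3LYP-D3(BJ)/def2-SVP on the data set's geometries. The calculation gives a C3-N9 bond order of 0.42 at the transition state, and C3-N9 has made 60% of its change in bond order.

B: And the other three ring bonds?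

A: Around the ring the calculation gives a C4-C3 bond order of 1.11, a C5-C4 bond order of 1.49 and a C5-N9 bond order of 1.35.

B: The forecaster spoke of charge at the two ends of the breaking bond. What sits there?

A: The calculation shows C3 with a charge of 0.26 e and N9 with a charge of -0.37 e.

B: Now the energies. What is the convention?

A: For the energies, what follows is electronic energy at B3LYP-D3/TZVP in the gas phase wherever nothing else is named, with each barrier counted from the reactant as the data set optimised it on its own. The RGD1 data set reports no path followed from this saddle point at a DFT level; it assigned the saddle point to this reaction with a trained classifier; the energies, at B3LYP-D3/TZVP, are the set's own, and the bond orders and charges are ours, at B3LYP-D3(BJ)/def2-SVP on the set's geometries. The data set lists this step in the opposite direction: the side told here as the reactant is the one that it lists as the product, and the barrier told here is counted from the data set's own energies of the saddle point and of that side.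

B: How high is the climb?

A: The calculation gives a barrier of 14.4 kcal/mol in electronic energy at B3LYP-D3/TZVP in the gas phase (above the reactant as the data set optimised it on its own).

B: And the balance between the two sides?

A: The calculation gives a -14.2 kcal/mol reaction energy in electronic energy at B3LYP-D3/TZVP in the gas phase (between the molecules of the two sides, each as the data set optimised it on its own). For the back reaction it gives a reverse barrier of 28.6 kcal/mol in electronic energy at B3LYP-D3/TZVP in the gas phase (above the product as the data set optimised it on its own).

B: Then item by item. The barrier?

A: On the barrier: the blind forecast of 22.0 kcal/mol for the barrier in electronic energy at B3LYP-D3/TZVP in the gas phase (above the reactant as the data set optimised it on its own) lies 7.6 kcal/mol over the calculated value.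

B: The breaking bond?

A: On its length: the blind forecast of 2.02 Å for C3-N9 at the transition state is 0.07 Å shorter than the calculated value and counts as a hit.

B: And the position of the saddle point?

A: On that position: the blind forecast that the transition state would be early does not hold: this is a central transition state.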